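Student: What happens to the bonds when this open chain closes to a ring, and how high is the climb?

Tutor: The bonds to make and break stand in the drawing: `FC(F)(F)[C:7](=[CH2:9])[N-:3][N+:4]#[C:8]c1ccc(Cl)cc1>>FC(F)(F)[C:7]1=[N:3][N:4]=[C:8](c2ccc(Cl)cc2)[CH2:9]1`. One bond forms, C8-C9, and no bond breaks. Around it the drawn bond orders change as well. N3-C7 rises to a double bond. C7-C9 drops to a single bond. C8-N4 drops from a triple bond to a double bond.

Take the reactant atom by atom. C9 is the methylene end of the vinyl group, and C7, the other vinyl carbon, bears the trifluoromethyl group. C7 is joined to N3, N3 to N4, and N4 to C8, which bears the chlorophenyl ring. N3 carries the formal negative charge and N4 the formal positive charge. In the product those formal charges are gone, and C7, N3, N4, C8 and C9 make up a five-membered ring, with the trifluoromethyl group still on C7 and the chlorophenyl ring still on C8. C9 is now a ring methylene between C7 and C8.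

The step drawn here, read from left to right, is a 1,5-electrocyclisation of an N-vinyl nitrile imine. The path has a single stage.

Two conventions hold for everything from here on: energies are given in electronic energy at B3LYP-D3(BJ)/def2-SVP in the gas phase and a barrier is counted from the minimum at the reactant end of the path, unless something else is named, and charges are IAO charges and bond orders are Wiberg bond orders in the IAO basis.

Now watch C8 and C9, the two atoms that the new bond joins. Once 3% of the stretch of the path in which the bonds change lies behind, the electronic energy at B3LYP-D3(BJ)/def2-SVP in the gas phase has come to 14.0 kcal/mol above the minimum at the reactant end of the path; C8-C9 measures 2.70 Å (bond order 0.13).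

Where does the transition state lie? 34% of the stretch of the path in which the bonds change lies before the transition state.

How high does it stand? The calculation gives an 18.9 kcal/mol barrier above the minimum at the reactant end of the path, in electronic energy at B3LYP-D3(BJ)/def2-SVP in the gas phase, and beside it stands a 15.2 kcal/mol barrier above the minimum at the reactant end of the path, in electronic energy at ωB97M-V/def2-TZVP//B3LYP-D3(BJ)/def2-SVP in the gas phase.

How far has C8-C9 come at the transition state? Early or late is judged here by the bond order: the forming bond has come 29% of its way at the transition state (early under 40%, late over 60%), which makes it early; the place on the way, in per cent of the stretch, is a second measure.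

At which place on the path has C8-C9 made half of its change? C8-C9 has made half of its change by 50% of the stretch of the path in which the bonds change.

Look again at C8 and C9. Once 51% of the stretch of the path in which the bonds change lies behind, the electronic energy at B3LYP-D3(BJ)/def2-SVP in the gas phase has come to 15.7 kcal/mol above the minimum at the reactant end of the path; C8-C9 measures 2.20 Å (bond order 0.55). The point at 51% of that stretch is not the path's end: its energy stands 52.7 kcal/mol above the minimum at the product end of the path. The step carries a reaction energy that comes to -37.0 kcal/mol between the minima at the two ends of the path, in electronic energy at B3LYP-D3(BJ)/def2-SVP in the gas phase. With the geometries unchanged, a better level, ωB97M-V/def2-TZVP, gives this step a reaction energy of -48.0 kcal/mol.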